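`C/[CH:9]=[C:7](\C)O/[N:4]=[CH:5]/N`

Which bonds have to be made, and which have to give up their double character, among C5, C9, C7 and N4? Start from the reaction as drawn, `C/[CH:9]=[C:7](\C)O/[N:4]=[CH:5]/N>>C[C@H:9]1[C@@H:5](N)[N:4]2O[C@@:7]21C`. The bonds that change in this step: a carbon-carbon bond forms, a carbon-nitrogen bond forms, a carbon-carbon double bond becomes a single bond and a carbon-nitrogen double bond becomes a single bond; the members of its class, steps that start from one molecule, drawn from a public data set and recomputed here, share this pattern. Of a structure only the changing bonds, and which of them have an atom in common, decide on membership; 9 non-hydrogen atoms is the largest member's size. What is the starting molecule? It is an open chain with two double bonds, C7-C9 and C5-N4, and an oxygen linking C7 to N4. C9 carries a methyl group and a hydrogen, C7 carries a methyl group and that oxygen, and C5 carries a hydrogen and an amino group. N4 has just two neighbours, the oxygen and C5. Which atoms meet? C5 meets C9, and the new bond C5-C9 forms. C7 meets N4, and the new bond C7-N4 forms. C7-C9 drops to a single bond, and C5-N4 drops to a single bond. At the saddle point the reacting atoms form a ring of four atoms. And the product, `C[C@H:9]1[C@@H:5](N)[N:4]2O[C@:7]12C`? It holds two new rings that share the C7-N4 bond: a four-membered ring of C5, C9, C7 and N4, and a three-membered ring of C7, N4 and the oxygen. C5, C7 and C9 are now four-coordinate carbons, and N4 is a nitrogen with three single bonds.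

Geometries from B3LYP-D3(BJ)/def2-SVP; on them electronic energies in the gas phase, barriers from the minimum at the reactant end of the path. -2.6 kcal/mol: by so much this step's barrier moves from B3LYP/def2-SVP, 78.1 kcal/mol, to B3LYP-D3(BJ)/def2-SVP, 75.5 kcal/mol. That move has a median of -0.4 kcal/mol in its class (91 steps computed alike) and runs from -1.6 kcal/mol to +0.5 kcal/mol in eight of ten: this step lies under the lower end of that span. A small median move, -0.4 kcal/mol: the allowance is what to mind; the barrier at B3LYP-D3(BJ)/def2-SVP of a next step computed alike is estimated by its barrier at B3LYP/def2-SVP with the class's median added, give or take 1.2 kcal/mol: eight of ten or more of the counted steps lay inside. Left as it stands, this step's 78.1 kcal/mol at B3LYP/def2-SVP lies 2.6 kcal/mol from its barrier at B3LYP-D3(BJ)/def2-SVP; with the median added the sum reads 77.7 kcal/mol and misses by 2.2 kcal/mol: outside the allowance. This step is itself among the 91 steps counted.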